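Question: how high is the barrier of this step, and how far does the number differ from level to level?

In `CC(C)C/[C:4](C)=[S+:2]/[O-:3].N#C[C:7]#[C:9]C#N>>CC(C)C[C@:4]1(C)[S:2][O:3][C:9](C#N)=[C:7]1C#N`, C4 carries a methyl group and an isobutyl group and is double-bonded to S2; S2 has a formal positive charge and is joined to O3, which has a formal negative charge. In the other molecule, C7 and C9 share a triple bond, and each of them carries a cyano group.

As drawn, from left to right, this step is a 1,3-dipolar cycloaddition of a sulfine (a thiocarbonyl oxide) to an alkyne.

Two bonds form, C4-C7 and O3-C9. C4-S2 drops to a single bond and C7-C9 drops to a double bond. The product holds a five-membered ring of C4, S2, O3, C9 and C7, with the methyl and isobutyl groups on C4 and one cyano group on each of C7 and C9.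

The saddle point, with its ring of five reacting atoms, and the minima on both sides were optimised at B3LYP-D3(BJ)/def2-SVP; every other level here is a single point on those geometries. Two questions stay open. How high does the saddle point lie above the two molecules at the level of the geometry, and what is the reaction energy there? What does each single-point level give for these two quantities, and what shift separates it from the level of the geometry?

Barriers are counted from the separated molecules; unless something else is named they are given in electronic energy, in the gas phase, at B3LYP-D3(BJ)/def2-SVP. The calculation finds a barrier in electronic energy above the separated molecules at B3LYP-D3(BJ)/def2-SVP in the gas phase that comes to 7.7 kcal/mol. For the passage from the two molecules to the ring, it has a -56.8 kcal/mol reaction energy in electronic energy between the separate, relaxed molecules of the two sides at B3LYP-D3(BJ)/def2-SVP in the gas phase.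

Now the single points, one level after the other, beginning with M06-2X/6-31G(d). The saddle point carries a barrier in electronic energy above the separated molecules at M06-2X/6-31G(d)//B3LYP-D3(BJ)/def2-SVP in the gas phase that comes to 9.5 kcal/mol. The passage to the ring comes out as a -63.5 kcal/mol reaction energy in electronic energy between the separate, relaxed molecules of the two sides at M06-2X/6-31G(d)//B3LYP-D3(BJ)/def2-SVP in the gas phase. Set against B3LYP-D3(BJ)/def2-SVP, M06-2X/6-31G(d)//B3LYP-D3(BJ)/def2-SVP raises the barrier, counted from the separated molecules, by 1.8 kcal/mol, both in electronic energy in the gas phase.

The remaining level is ωB97X-D/def2-SVP. Here the saddle point carries a barrier in electronic energy above the separated molecules at ωB97X-D/def2-SVP//B3LYP-D3(BJ)/def2-SVP in the gas phase that comes to 11.8 kcal/mol. This single point assigns the passage to the ring a -63.4 kcal/mol reaction energy in electronic energy between the separate, relaxed molecules of the two sides at ωB97X-D/def2-SVP//B3LYP-D3(BJ)/def2-SVP in the gas phase. Set against B3LYP-D3(BJ)/def2-SVP, ωB97X-D/def2-SVP//B3LYP-D3(BJ)/def2-SVP raises the barrier, counted from the separated molecules, by 4.1 kcal/mol, both in electronic energy in the gas phase. Outside that comparison, ωB97M-V/def2-TZVP, which benchmarks usually find more accurate, gives this step a barrier of 16.8 kcal/mol and a reaction energy of -50.8 kcal/mol on the same geometries.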